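Two bonds have to break in `C[n:1]1[n:6][c:4](-c2ccc(C#N)cc2)[o:3][c:8]1=O>>C[N-:1][N+:6]#[C:4]c1ccc(C#N)cc1.O=[C:8]=[O:3]`: C4-O3 and N1-C8. As drawn, from left to right, this step is a loss of carbon dioxide from a 1,3,4-oxadiazol-2(3H)-one to a nitrile imine.

The reactant, `C[n:1]1[n:6][c:4](-c2ccc(C#N)cc2)[o:3][c:8]1=O`, is a five-membered ring of N1, N6, C4, O3 and C8, read round in that order. N1 carries a methyl group and is bonded to N6 and C8. N6 bears no substituent and is double-bonded to C4 in the Kekulé drawing. C4 carries the aryl group, a benzene ring with a cyano group para to the point of attachment, and is linked to the ring oxygen O3. C8 stands between O3 and N1 and carries an exocyclic oxygen as a carbonyl group. Both bonds that break belong to the ring, and cutting them takes O3, C8 and the exocyclic oxygen out as one unit. The five-membered ring is gone.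

That unit is `O=[C:8]=[O:3]`, in which C8-O3 rises to a double bond and C8 now bears two double bonds to oxygen. The other product, `C[N-:1][N+:6]#[C:4]c1ccc(C#N)cc1`, is an open chain. C4-N6 rises to a triple bond, and C4 now bears that triple bond and the aryl group. N6 carries a formal positive charge. N1 carries a formal negative charge and the methyl group, and N6-N1 joins the two nitrogens. The two formal charges cancel, and the molecule is neutral overall. The cyano group and the benzene ring appear unchanged on both sides of the drawing.

Geometries from B3LYP-D3(BJ)/def2-SVP; on them electronic energies in the gas phase, barriers from the reactant at its lowest located minimum. The barrier of this step: 61.1 kcal/mol at M06-2X/def2-TZVP; 62.5 kcal/mol at ωB97M-V/def2-TZVP; the move, +1.4 kcal/mol. Among the 54 steps of its class computed alike the median move is +0.7 kcal/mol; between +0.5 kcal/mol and +1.4 kcal/mol lie eight of ten: this step lies at the upper edge of that span. In eight of ten or more of these steps the class's median, added to the barrier at M06-2X/def2-TZVP, gave the barrier at ωB97M-V/def2-TZVP to within 0.7 kcal/mol: on a next step of the class computed alike allow for that much. For this step the sum is 61.8 kcal/mol and the barrier at ωB97M-V/def2-TZVP 62.5 kcal/mol: 0.7 kcal/mol apart, within the allowance; taken as it is, the barrier at M06-2X/def2-TZVP misses that at ωB97M-V/def2-TZVP by 1.4 kcal/mol; this step is itself among the 54 steps counted.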